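`[CH:8]#[N+:1][NH-:5].CC(=O)[C:2]1=[CH:3]C(=O)C=CC1=O`

I start with the bonds. C8-C3 forms. N5-C2 forms. Those are the two new bonds, and I name them by their atoms so that I do not lose track.

Now the two molecules. One partner is `[CH:8]#[N+:1][NH-:5]`, a chain of three heavy atoms: C8 at one end, N1 in the middle with a formal positive charge, N5 at the other end with a formal negative charge. The other partner is `CC(=O)[C:2]1=[CH:3]C(=O)C=CC1=O`. It is a six-membered ring with two ring carbonyl groups. C2 and C3 share a ring double bond. C2 also bears an acetyl group. C3 bears a hydrogen.

I join the ends. C8 goes to C3, N5 goes to C2. The product is `CC(=O)[C@:2]12C(=O)C=CC(=O)[C@H:3]1[CH:8]=[N:1][NH:5]2`. The atoms C8, N1, N5, C2 and C3 now make a ring of five, and it shares the C3-C2 edge with the six-membered ring. I check the rest of the drawing. C3-C2 drops to a single bond. C8-N1, drawn triple in the chain, is drawn double in the product. C2 has become a carbon with four different neighbours and no hydrogen. Good, the bookkeeping closes.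

What is open? How high is the climb? Where on the path does the top lie? Do the two new bonds close in step, or one after the other?

I fix my terms once: by bond order is meant the Wiberg bond order in the IAO basis, by charge the IAO charge. For the energies, what follows is electronic energy at B3LYP-D3(BJ)/def2-SVP in the gas phase wherever nothing else is named, with each barrier counted from the complex of the two partners.

I begin at the reactant end and look at the two gaps, from C8 to C3 and from N5 to C2. There, 1% into the stretch of the path in which the bonds change, the electronic energy at B3LYP-D3(BJ)/def2-SVP in the gas phase stands at 0.9 kcal/mol above the complex of the two partners; C8-C3 is 2.58 Å long (bond order 0.10), N5-C2 is 2.71 Å long (0.06).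

Next I look for the top. On its place, the transition state lies at 23% of the stretch of the path in which the bonds change. The calculation finds a barrier in electronic energy above the complex of the two partners at B3LYP-D3(BJ)/def2-SVP in the gas phase that comes to 2.4 kcal/mol. A second treatment on the same geometry yields a barrier in electronic energy above the complex of the two partners at ωB97M-V/def2-TZVP//B3LYP-D3(BJ)/def2-SVP in the gas phase that comes to 3.7 kcal/mol.

Is there a resting place on the way, or does the ring close in one go? The computed profile settles it: the path runs in one stage.

Now the sequence of the two bonds. I take each bond's own mark on the path. For the carbon end, C8-C3 is half changed at 38% of the stretch of the path in which the bonds change. For the nitrogen end, N5-C2 is half changed at 65% of that stretch. As for the order, along the path N5-C2 lags behind C8-C3.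

One thing is left to look at. I go to the product end and read the same two distances again, now as edges of the ring of five, along with the energy there. At that end, 99% into the stretch of the path in which the bonds change, the electronic energy at B3LYP-D3(BJ)/def2-SVP in the gas phase stands at 41.0 kcal/mol below the complex of the two partners; C8-C3 is 1.52 Å long (bond order 0.96), N5-C2 is 1.58 Å long (0.88).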